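`CCOC(=O)[C:4]1=[CH:6][C@@H:8](C)[O:5]1`

An ethyl ester group sits on C4 of `CCOC(=O)[C:4]1=[CH:6][C@@H:8](C)[O:5]1`, and C8 carries a methyl group and one hydrogen. C6, the carbon between them, carries one hydrogen, and O5 carries no group at all, being joined only to C4 and C8. The molecule is a four-membered ring of three carbons and one oxygen, with one carbon-carbon double bond in it. That double bond runs from C4 to C6, which puts the ester group directly on an alkene carbon. C8 is the stereocentre of the ring as drawn. The step opens the ring: O5-C8 breaks. In the same step C4-C6 drops to a single bond, O5-C4 rises to a double bond and C6-C8 rises to a double bond. New in `CCOC(=O)[C:4](/[CH:6]=[CH:8]/C)=[O:5]`, an open chain, are a ketone carbonyl at C4, right beside the ester group, and an (E) alkene whose end carbon C8 is now a plain alkene carbon bearing the methyl group. A card (the numbers of one class's reactions, counted together) of this reaction's class rests on 54 reactions that we have computed ourselves; each is, as drawn, a four-electron ring opening of a 2H-oxete; they all start from a 2H-oxete with two groups, at least one of them a methyl group; for each the path counted is the one that forms the new stereogenic double bond in the (E) form; their size: 10 to 16 non-hydrogen atoms in all. The setting: electronic energy, ωB97M-V/def2-TZVP//B3LYP-D3(BJ)/def2-SVP, the gas phase; a barrier is measured from the minimum at the reactant end of the path. On the card the middle eight tenths of the barriers run from 18.9 kcal/mol to 26.8 kcal/mol, around a median of 24.9 kcal/mol. As an estimate for a member left out, the median of the others has a mean absolute error of 2.8 kcal/mol; for 56% of the members it lies within two kcal/mol. The estimate for this reaction is 24.9 kcal/mol: the median of the members beside it. The barrier that the calculation finds for this reaction is 26.5 kcal/mol. Among the card's barriers this one lies inside the span that holds eight of ten. The estimate came out 1.6 kcal/mol too low, a miss smaller than the card's mean error of 2.8 kcal/mol. At the saddle point, for O5-C8 eight of ten of the card's reactions have 1.96 Å to 2.07 Å, the card estimates 1.98 Å, and the calculation gives 1.98 Å.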